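`CC(C)(C)[C@@H:1](C)[C:6](=O)[N:3]=[N+:4]=[N-:5]>>CC(C)(C)[C@@H:1](C)[N:3]=[C:6]=O.[N:4]#[N:5]`

`C[C@H:1](Cl)[C:6](=O)[N:3]=[N+:4]=[N-:5]>>C[C@H:1](Cl)[N:3]=[C:6]=O.[N:4]#[N:5]`

As drawn, from left to right, either reaction is a Curtius rearrangement.

What stays the same in the tert-butyl member and the chloro member is the reacting end. Each starting molecule is an acyl azide: the carbonyl carbon C6 carries its oxygen and is joined on one side to C1 and on the other to the azide chain of N3, N4 and N5. In both molecules, C1 also holds a methyl group and a hydrogen. The bond changes are shared as well. C1-C6 breaks, N3-N4 breaks and C1-N3 forms, while C6-N3 rises to a double bond and N4-N5 to a triple bond.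

The one group that is changed stands directly on C1: a tert-butyl group in the tert-butyl member, a chlorine atom in the chloro member. C1 is itself a reacting atom, losing its bond to C6 and gaining one to N3.

Each reaction gives two products. One is an isocyanate, in which the atoms run C1, N3, C6, oxygen, and C1 keeps its methyl group, its hydrogen and the changed group. The other is a molecule of nitrogen, made of N4 and N5.

Two barriers that lie 1.0 kcal/mol or less apart count as too close to call; one set of geometries, from B3LYP-D3(BJ)/def2-SVP, serves both levels; electronic energy and the gas phase apply to every barrier here; the zero of both barriers is the reactant at its lowest located minimum.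

At M06-2X/def2-TZVP, the tert-butyl member has a barrier of 29.8 kcal/mol and the chloro member one of 31.7 kcal/mol; between the two lies a gap of 1.9 kcal/mol, the tert-butyl member being the lower.

At ωB97M-V/def2-TZVP one finds a barrier of 26.0 kcal/mol for the tert-butyl member and of 27.8 kcal/mol for the chloro member: the two lie 1.8 kcal/mol apart, and the tert-butyl member has the lower barrier.

The barriers move by -3.8 kcal/mol for the tert-butyl member and by -3.9 kcal/mol for the chloro member between M06-2X/def2-TZVP and ωB97M-V/def2-TZVP; taken as the chloro member's barrier less the tert-butyl member's, the gap is +1.9 kcal/mol at M06-2X/def2-TZVP and +1.8 kcal/mol at ωB97M-V/def2-TZVP, a move of 0.1 kcal/mol.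

Among 238 counted pairs that 183 reactions of the class form, barriers move by 3.9 kcal/mol in the median, gaps by 0.1 kcal/mol, each taken without its sign; in eight of ten pairs the gap moves by 0.4 kcal/mol at most; 87 of the pairs have a gap that is called at M06-2X/def2-TZVP: at ωB97M-V/def2-TZVP the order is kept in 78 of these, turned round in none and too close to call in 9; this pair is among those counted.

For a further pair of this class, the gap at ωB97M-V/def2-TZVP is estimated as the gap at M06-2X/def2-TZVP, plus or minus 0.4 kcal/mol in eight cases of ten; against a gap's 0.1 kcal/mol, a barrier's own median move is 3.9 kcal/mol: twice as much or more; what is counted is what the change of level does to a pair's gap, not the error of either level.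

With 0.1 kcal/mol, the move of this pair's gap lies within the allowance of 0.4 kcal/mol; and the order stands: the lower barrier is the tert-butyl member's at M06-2X/def2-TZVP and at ωB97M-V/def2-TZVP.

How often such an estimate holds was counted on some computed cases of the class; for further cases it may hold less often.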